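Which groups sit on the reacting atoms? In the alkene `CC(C)/[CH:7]=[CH:3]/[N+](=O)[O-]` the nitro group stands on C3 and the isopropyl group on C7. Each of these two carbons also carries one hydrogen, and the two groups lie trans across the double bond. In the diazo compound `[CH2:5]=[N+:4]=[N-:1]` the end carbon C5 carries two hydrogens and no other substituent. N4, in the middle, bears the formal positive charge, and the end atom N1 bears the formal negative charge.

What does the step join, as drawn? The reaction is `[CH2:5]=[N+:4]=[N-:1].CC(C)/[CH:7]=[CH:3]/[N+](=O)[O-]>>CC(C)[C@@H:7]1[CH2:5][N:4]=[N:1][C@H:3]1[N+](=O)[O-]`. As drawn, from left to right, this step is a 1,3-dipolar cycloaddition of a diazo compound to an alkene.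

Which atoms of the two molecules become linked? Two bonds form, and each ties an end atom of the diazo compound to an alkene carbon. The new bond C5-C7 joins the methylene carbon to the carbon with the isopropyl group. The new bond N1-C3 joins the terminal nitrogen to the carbon with the nitro group.

What becomes of the bonds already present? C7-C3 drops to a single bond, and C5-N4 drops to a single bond. N4-N1 is drawn double on both sides of the arrow. No bond breaks, and the nitro and isopropyl groups stay as drawn.

What is new in the product? It holds a five-membered ring of three carbons and two nitrogens, and the formal charges on N4 and N1 are gone. C3 now bears the nitro group, one hydrogen and N1, and C7 bears the isopropyl group, one hydrogen and C5. Both are drawn as stereocentres.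

At the transition state, the reacting atoms form a ring of five atoms.

On geometries from B3LYP-D3(BJ)/def2-SVP throughout: electronic energies in the gas phase, with barriers from the separated molecules.

-7.7 kcal/mol: by so much this step's barrier moves from B3LYP/def2-SVP, 14.2 kcal/mol, to B3LYP-D3(BJ)/def2-SVP, 6.5 kcal/mol.

In its class, 633 steps computed alike, the same change comes to -8.4 kcal/mol in the median and to between -10.2 kcal/mol and -6.8 kcal/mol in eight of ten: this step lies inside that span.

For a next step of this class computed alike: add the class's median to the barrier at B3LYP/def2-SVP and allow for 1.8 kcal/mol: so near the sum came to the barrier at B3LYP-D3(BJ)/def2-SVP in eight of ten or more of these steps.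

On this step itself 14.2 kcal/mol with the median added gives 5.8 kcal/mol, 0.7 kcal/mol from the 6.5 kcal/mol at B3LYP-D3(BJ)/def2-SVP: within that allowance.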